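The bonds to make in `CS(=O)(=O)[N:5]=[N+:6]=[N-:7].CO[C:1]#[C:4]C>>CO[c:1]1[n:7][n:6][n:5](S(C)(=O)=O)[c:4]1C` are N5-C4 and N7-C1, and no bond has to be broken outright. Nothing leaves either molecule. On the azide, N5 carries the sulfonyl group and N7 is the bare end of the nitrogen chain. On the alkyne, C1 carries the methoxy group and C4 carries the methyl group. N6-N7 is drawn double in the azide and C4-C1 triple in the alkyne; both stand as ring bonds in the product, where N5, N6, N7, C1 and C4 make a five-membered ring.

The step drawn here, read from left to right, is a 1,3-dipolar cycloaddition of an azide to an alkyne.

The saddle point and the minima on both sides were optimised once, at B3LYP-D3(BJ)/def2-SVP in gas phase, and every other level here is a single point on those structures. How high is the barrier at the level that found the saddle point? And what does each of the other levels do to that number? The setting, unless another is named: electronic energy, B3LYP-D3(BJ)/def2-SVP, the gas phase, with a barrier measured from the separated molecules.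

Begin with the dispersion term. At B3LYP-D3(BJ)/def2-SVP, in electronic energy, the D3(BJ) dispersion term lowers the barrier, counted from the separated molecules, by 6.7 kcal/mol. Next comes B3LYP-D3(BJ)/6-31G(d), where the basis set is swapped. From B3LYP-D3(BJ)/def2-SVP to B3LYP-D3(BJ)/6-31G(d)//B3LYP-D3(BJ)/def2-SVP the barrier, counted from the separated molecules, falls by 1.3 kcal/mol; both barriers are in electronic energy in the gas phase. Then comes M06-2X/def2-TZVP, with another functional and another basis set. From B3LYP-D3(BJ)/def2-SVP to M06-2X/def2-TZVP//B3LYP-D3(BJ)/def2-SVP the barrier, counted from the separated molecules, rises by 10.4 kcal/mol; both barriers are in electronic energy in the gas phase. Two levels remain, one functional on two basis sets: ωB97X-D/def2-SVP and ωB97X-D/def2-TZVP. Taking the basis set named there ahead of the other, from B3LYP-D3(BJ)/def2-SVP to ωB97X-D/def2-SVP//B3LYP-D3(BJ)/def2-SVP the barrier, counted from the separated molecules, rises by 5.4 kcal/mol; both barriers are in electronic energy in the gas phase. With the second basis set, from B3LYP-D3(BJ)/def2-SVP to ωB97X-D/def2-TZVP//B3LYP-D3(BJ)/def2-SVP the barrier, counted from the separated molecules, rises by 9.3 kcal/mol; both barriers are in electronic energy in the gas phase.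

Those are the shifts. Now for the heights themselves, in the same order, with the geometry's own level at the head. Level after level on the same structures (the saddle point and the minima on both sides, from B3LYP-D3(BJ)/def2-SVP), the barrier in electronic energy above the separated molecules in the gas phase reads 14.9 kcal/mol at B3LYP-D3(BJ)/def2-SVP, 21.6 kcal/mol at B3LYP/def2-SVP, 13.6 kcal/mol at B3LYP-D3(BJ)/6-31G(d), 25.3 kcal/mol at M06-2X/def2-TZVP, 20.3 kcal/mol at ωB97X-D/def2-SVP and 24.2 kcal/mol at ωB97X-D/def2-TZVP.

What does the whole step release, from the two separate molecules to the ring, level by level? The order stays the same here too. In the calculation, the step comes out with a reaction energy of -76.2 kcal/mol at B3LYP-D3(BJ)/def2-SVP in the gas phase, in electronic energy, between the separate, relaxed molecules of the two sides. Next in line is a reaction energy of -68.7 kcal/mol at B3LYP/def2-SVP//B3LYP-D3(BJ)/def2-SVP in the gas phase, in electronic energy, between the separate, relaxed molecules of the two sides. The swapped basis set brings a reaction energy of -76.5 kcal/mol at B3LYP-D3(BJ)/6-31G(d)//B3LYP-D3(BJ)/def2-SVP in the gas phase, in electronic energy, between the separate, relaxed molecules of the two sides. Then stands a reaction energy of -70.0 kcal/mol at M06-2X/def2-TZVP//B3LYP-D3(BJ)/def2-SVP in the gas phase, in electronic energy, between the separate, relaxed molecules of the two sides. The pair at the end opens with a reaction energy of -82.0 kcal/mol at ωB97X-D/def2-SVP//B3LYP-D3(BJ)/def2-SVP in the gas phase, in electronic energy, between the separate, relaxed molecules of the two sides. The closing level has a reaction energy of -72.8 kcal/mol at ωB97X-D/def2-TZVP//B3LYP-D3(BJ)/def2-SVP in the gas phase, in electronic energy, between the separate, relaxed molecules of the two sides.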